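`[H]/[N:8]=[CH:5]/[C:7](O)=[C:2](\N)O`

A: Start with the bonds. C5-H5 breaks and C2-H5 forms: the hydrogen on the imine carbon C5 ends up on C2, the carbon that carries the amino group and a hydroxyl group.

B: And C7 sits between them, with its own hydroxyl group. What happens to the skeleton around it?

A: Read it off the drawings. In `[H]/[N:8]=[CH:5]/[C:7](O)=[C:2](\N)O` the C2-C7 bond is drawn double; it drops to a single bond in the product. The C7-C5 bond is drawn single and rises to a double bond. That leaves `N[CH:2](O)[C:7](O)=[C:5]=[NH:8]`, where C5 holds two double bonds in a row, one to C7 and one to N8.

B: So H5 passes from one end of a three-carbon chain to the other end. What shape does the saddle point have?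

A: H5, C5, C7 and C2 form a four-membered ring there. N8 stands outside that ring, and the bond from C5 to N8 is a changing bond that lies outside it as well.

B: Where do the structures come from?

A: The saddle point and the minima on both sides were optimised at B3LYP-D3(BJ)/def2-SVP. The other levels are single points on those structures.

B: Then I have questions. How high is the climb at the level of the geometry? What do the other levels give for the same saddle point? And how is the climb counted?

A: The convention comes before any value: barriers are counted from the minimum at the reactant end of the path; unless something else is named they are given in electronic energy, in the gas phase, at B3LYP-D3(BJ)/def2-SVP.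

B: Good. Now the barriers, one level after another.

A: In the calculation, keeping the structures of the saddle point and of the minima on both sides as B3LYP-D3(BJ)/def2-SVP gave them, the barrier in electronic energy above the minimum at the reactant end of the path in the gas phase is 75.5 kcal/mol at B3LYP-D3(BJ)/def2-SVP, 75.6 kcal/mol at B3LYP/def2-SVP, 79.1 kcal/mol at M06-2X/def2-TZVP and 77.7 kcal/mol at ωB97M-V/def2-TZVP.

B: Two of these levels differ only in the dispersion term. What does that term do here?

A: For this saddle point, at B3LYP-D3(BJ)/def2-SVP, in electronic energy, the D3(BJ) dispersion term moves the barrier, counted from the minimum at the reactant end of the path, by 0.0 kcal/mol, which counts as about the same.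

B: What about the reaction energies between the two minima?

A: The geometry's own level has a reaction energy in electronic energy between the minima at the two ends of the path at B3LYP-D3(BJ)/def2-SVP in the gas phase that comes to 38.3 kcal/mol. The single points yield a reaction energy in electronic energy between the minima at the two ends of the path at B3LYP/def2-SVP//B3LYP-D3(BJ)/def2-SVP in the gas phase that comes to 37.9 kcal/mol. Next stands a reaction energy in electronic energy between the minima at the two ends of the path at M06-2X/def2-TZVP//B3LYP-D3(BJ)/def2-SVP in the gas phase that comes to 33.6 kcal/mol. The fourth entry is a reaction energy in electronic energy between the minima at the two ends of the path at ωB97M-V/def2-TZVP//B3LYP-D3(BJ)/def2-SVP in the gas phase that comes to 33.1 kcal/mol.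

B: Now the shifts of the barrier against the geometry's own level, in the same order of levels.

A: For the third level, going from B3LYP-D3(BJ)/def2-SVP to M06-2X/def2-TZVP//B3LYP-D3(BJ)/def2-SVP, in electronic energy in the gas phase, raises the barrier, counted from the minimum at the reactant end of the path, by 3.6 kcal/mol.

B: And for the fourth?

A: There, going from B3LYP-D3(BJ)/def2-SVP to ωB97M-V/def2-TZVP//B3LYP-D3(BJ)/def2-SVP, in electronic energy in the gas phase, raises the barrier, counted from the minimum at the reactant end of the path, by 2.1 kcal/mol.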